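`N[O:9][C:2](=[O:8])/[C:4](N)=[CH:7]\N`

Student: How high is the barrier when the aminooxy group moves from C2 to C7 in `N/C=C(/N)C(=O)ON`, and what does the transition state look like?

Tutor: Let us begin where a forecaster began who saw only the drawn structures. The forecaster pictured the step as a shift of the aminooxy oxygen across a chain of three carbon atoms. The drawing supports the bookkeeping. In the labelled reaction `N[O:9][C:2](=[O:8])/[C:4](N)=[CH:7]\N>>N[O:9][CH:7](N)[C:4](N)=[C:2]=[O:8]`, O9 is bonded to the carbonyl carbon C2 on the left and to C7 on the right. C2-O9 breaks and C7-O9 forms. C4-C7 drops to a single bond, and C2-C4 rises to a double bond. The reacting atoms C2, C4, C7 and O9 make a ring of four atoms at the transition state.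

From there the forecaster reasoned toward a barrier. It reasoned that the amino groups and the nitrogen on O9 would help the migration somewhat. It still expected a costly climb, since the overlap in a ring of four atoms should be poor, and since a conjugated ester would have to be turned into a ketene that the forecaster judged to be higher in energy.

The same thought led it to the geometry. The forecaster argued that a product less stable than the reactant should pull the transition state toward the product side. It therefore expected the saddle point to be late. C2-O9 should then be stretched a good way, and C7-O9 should already be fairly short.

Now to what the calculation gives, starting with the geometry. For the new bond it finds a C7-O9 distance of 1.98 Å at the transition state, against a C7-O9 distance of 1.44 Å at the product end of the path. On this length: the blind forecast of 1.85 Å for C7-O9 at the transition state came out 0.13 Å too short, which counts as a hit. The bond that is given up starts from a C2-O9 distance of 1.38 Å at the reactant end of the path, and the calculation puts the saddle point at a C2-O9 distance of 1.58 Å at the transition state. On this second length: the forecast of 2.05 Å for C2-O9 came out 0.47 Å too long.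

How far have the two bonds come in terms of bonding? A convention is needed here: bond orders are Wiberg bond orders in the IAO basis and charges are IAO charges, at B3LYP-D3(BJ)/def2-SVP. The calculation gives a bond order of 0.34 for C7-O9 at the transition state and a bond order of 0.65 for C2-O9. In terms of progress, C7-O9 has made 37% of its change in bond order, and C2-O9 has made 35% of its change in bond order. As for the course of the path, the path has a single stage, and along the path C7-O9 and C2-O9 change together. On the position of the saddle point: the blind forecast that the transition state would be late does not hold: the saddle point is early.

That leaves the energies, and again a convention comes in: energies are given in electronic energy at ωB97M-V/def2-TZVP//B3LYP-D3(BJ)/def2-SVP in the gas phase, unless something else is named, and a barrier is counted from the minimum at the reactant end of the path. Between the two ends the calculation gives a 33.2 kcal/mol reaction energy in electronic energy between the minima at the two ends of the path at ωB97M-V/def2-TZVP//B3LYP-D3(BJ)/def2-SVP in the gas phase. Two other functionals can be asked about the climb. One gives a 51.8 kcal/mol barrier in electronic energy above the minimum at the reactant end of the path at B3LYP-D3(BJ)/def2-SVP in the gas phase. Another gives a 54.0 kcal/mol barrier in electronic energy above the minimum at the reactant end of the path at M06-2X/def2-TZVP//B3LYP-D3(BJ)/def2-SVP in the gas phase. The reference calculation gives a 51.1 kcal/mol barrier in electronic energy above the minimum at the reactant end of the path at ωB97M-V/def2-TZVP//B3LYP-D3(BJ)/def2-SVP in the gas phase. On the height of the barrier: the blind forecast of 40.0 kcal/mol for the barrier in electronic energy above the minimum at the reactant end of the path at ωB97M-V/def2-TZVP//B3LYP-D3(BJ)/def2-SVP in the gas phase came out 11.1 kcal/mol too low.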